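`CCC[C@@:6](C)([CH3:8])[N+:9](=[O:7])[O-:4]`

Let us start with what the drawing gives us. C6 carries four groups: a propyl chain, a methyl group, the methyl carbon C8 and the nitro nitrogen N9. On N9 we see O7, doubly bonded, and O4, singly bonded. N9 has a formal positive charge and O4 a formal negative one. C8 holds H8, and it stands right next to the carbon that bears the nitro group.

On the board we write the step as `CCC[C@@:6](C)([CH3:8])[N+:9](=[O:7])[O-:4]>>CCC[C:6](C)=[CH2:8].[N:9](=[O:7])[OH:4]`. Reading across, H8 passes from C8 to O4, and the nitrogen group leaves C6. H8-O4 forms, H8-C8 breaks and C6-N9 breaks. C8-C6 rises to a double bond. The step drawn here, read from left to right, is a five-centre loss of nitrous acid from a nitroalkane.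

We hold this step as a saddle point with minima on both sides, all optimised at B3LYP-D3(BJ)/def2-SVP in the gas phase. Every other level we bring in is a single point on those geometries. So we have two questions for the board. How high is the saddle point at each level? And how far does that number differ from one level to the next?

We need a convention for the energies: unless something else is named, an energy here is an electronic energy at B3LYP-D3(BJ)/def2-SVP in the gas phase, and a barrier is counted from the reactant at its lowest located minimum. Our starting value is a 42.9 kcal/mol barrier in electronic energy above the reactant at its lowest located minimum at B3LYP-D3(BJ)/def2-SVP in the gas phase. We keep the basis set for the opening single point, which brings a 46.2 kcal/mol barrier in electronic energy above the reactant at its lowest located minimum at PBE0-D3(BJ)/def2-SVP//B3LYP-D3(BJ)/def2-SVP in the gas phase. The next name on the board carries a 47.3 kcal/mol barrier in electronic energy above the reactant at its lowest located minimum at M06-2X/def2-TZVP//B3LYP-D3(BJ)/def2-SVP in the gas phase. Beside it we write a 45.7 kcal/mol barrier in electronic energy above the reactant at its lowest located minimum at ωB97M-V/def2-TZVP//B3LYP-D3(BJ)/def2-SVP in the gas phase.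

How do the two sides of the step stand to each other? We begin this column with a reaction energy in electronic energy between the separate, relaxed molecules of the two sides at B3LYP-D3(BJ)/def2-SVP in the gas phase that comes to 28.4 kcal/mol. Under it goes a reaction energy in electronic energy between the separate, relaxed molecules of the two sides at PBE0-D3(BJ)/def2-SVP//B3LYP-D3(BJ)/def2-SVP in the gas phase that comes to 33.7 kcal/mol. The third line holds a reaction energy in electronic energy between the separate, relaxed molecules of the two sides at M06-2X/def2-TZVP//B3LYP-D3(BJ)/def2-SVP in the gas phase that comes to 24.1 kcal/mol. The column closes with a reaction energy in electronic energy between the separate, relaxed molecules of the two sides at ωB97M-V/def2-TZVP//B3LYP-D3(BJ)/def2-SVP in the gas phase that comes to 23.5 kcal/mol.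

Now we return to the barrier and set each single point against the level of the geometry, in the same order. Set against B3LYP-D3(BJ)/def2-SVP, PBE0-D3(BJ)/def2-SVP//B3LYP-D3(BJ)/def2-SVP raises the barrier, counted from the reactant at its lowest located minimum, by 3.3 kcal/mol, both in electronic energy in the gas phase. Next on the board, set against B3LYP-D3(BJ)/def2-SVP, M06-2X/def2-TZVP//B3LYP-D3(BJ)/def2-SVP raises the barrier, counted from the reactant at its lowest located minimum, by 4.4 kcal/mol, both in electronic energy in the gas phase. For the last name we write that set against B3LYP-D3(BJ)/def2-SVP, ωB97M-V/def2-TZVP//B3LYP-D3(BJ)/def2-SVP raises the barrier, counted from the reactant at its lowest located minimum, by 2.8 kcal/mol, both in electronic energy in the gas phase.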